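In `C[C:9](=O)[N:1](C)/[C:5](C)=[N:8]/c1ccncc1>>C[C:9](=O)[N:8](c1ccncc1)/[C:5](C)=[N:1]/C`, C9-N8 forms and C9-N1 breaks. As drawn, from left to right, this step is a 1,3-shift of an acyl group between the two nitrogens of an amidine.

Note to self: start with what travels. It's an acetyl group: C9 is a carbonyl carbon, double-bonded to its oxygen and carrying a methyl group. In the reactant C9 is attached to N1. N1 has three neighbours, C9, C5 and a methyl group, all through single bonds. C5 is the carbon between the two nitrogens, and it carries a methyl group of its own. Its bond to N1 is drawn single, its bond to N8 double. N8 has two neighbours, C5 and a pyridine ring. That ring is six-membered, holds one ring nitrogen, and is joined to N8 through the ring carbon para to that ring nitrogen. The ring nitrogen has no label and stands on neither list of changing bonds, and the pyridine ring is drawn the same on both sides. Neither side carries a formal charge. The methyl groups on C9, C5 and N1 are drawn on the same atoms on both sides. The reacting atoms form a chain, C9 to N1 to C5 to N8, with C9 and N8 at its two ends.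

In the product C9-N8 is the new bond, and N8 bears the acetyl group, the pyridine ring and C5. N1-C5 rises to a double bond, C5-N8 drops to a single bond, and N1 now bears C5 and its methyl group.

Electronic energies in the gas phase, barriers from the reactant at its lowest located minimum; both levels on geometries from B3LYP-D3(BJ)/def2-SVP. This step's barrier is 30.4 kcal/mol at B3LYP-D3(BJ)/def2-SVP and 30.2 kcal/mol at B3LYP-D3(BJ)/def2-TZVP: it moves by -0.2 kcal/mol. Of its class 30 steps are computed alike: for them that move has a median of +0.2 kcal/mol, and eight of ten lie between -0.4 kcal/mol and +0.9 kcal/mol: this step lies inside that span. The class's median move, +0.2 kcal/mol, is small: what counts on a next step of this class computed alike is the allowance: the barrier at B3LYP-D3(BJ)/def2-SVP with the median added came within 0.7 kcal/mol of the barrier at B3LYP-D3(BJ)/def2-TZVP in eight of ten or more of these steps. This step's own sum, 30.6 kcal/mol, misses its barrier at B3LYP-D3(BJ)/def2-TZVP by 0.4 kcal/mol: within the allowance.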